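`FC(F)(F)c1ccc([C@@H:2]2[CH:1]=[CH:3][S:5]2)cc1`

We begin with what hangs on the ring on the board. The ring has four members, three carbons and one sulfur. C2 is its one saturated carbon, and it carries a hydrogen and an aryl ring with a trifluoromethyl group in the para position. C1 and C3 carry one hydrogen each and are joined to each other by the ring's double bond. S5 is bonded to C2 and C3 alone. The step as drawn is `FC(F)(F)c1ccc([C@@H:2]2[CH:1]=[CH:3][S:5]2)cc1>>FC(F)(F)c1ccc(/[CH:2]=[CH:1]/[CH:3]=[S:5])cc1`.

The step drawn here, read from left to right, is a four-electron ring opening of a 2H-thiete.

Let us read the two sides against each other. S5-C2 breaks, and that is the one connection lost. S5-C3 rises to a double bond. C1-C2 rises to a double bond. C3-C1 drops to a single bond. The aryl ring stays on C2, and an open chain now runs from the aryl ring through C2, C1 and C3 to S5. The trifluoromethyl group stands on the aryl ring on both sides of the arrow.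

So the drawing tells us which bonds change, and the calculation has to tell us the rest. For the energies on the board, the setting, unless another is named: electronic energy, B3LYP-D3(BJ)/def2-SVP, the gas phase, with a barrier measured from the minimum at the reactant end of the path. For the bonds, by bond order is meant the Wiberg bond order in the IAO basis.

Our eyes go to S5-C2, the bond that breaks. Where do S5-C2 and the energy stand at the midpoint of the bond changes? Once 50% of the stretch of the path in which the bonds change lies behind, the electronic energy at B3LYP-D3(BJ)/def2-SVP in the gas phase has come to 15.2 kcal/mol above the minimum at the reactant end of the path; S5-C2 measures 2.41 Å (bond order 0.63).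

Where does the transition state lie? The transition state lies at 59% of the stretch of the path in which the bonds change.

How high is that saddle point? In the calculation the step has a barrier that comes to 15.7 kcal/mol in electronic energy above the minimum at the reactant end of the path at B3LYP-D3(BJ)/def2-SVP in the gas phase. Beside it stands a barrier that comes to 23.3 kcal/mol in electronic energy above the minimum at the reactant end of the path at ωB97M-V/def2-TZVP//B3LYP-D3(BJ)/def2-SVP in the gas phase.

And how far has the change in the bonds come at that saddle point? Judged by how far the bond change has come at the transition state, 50% (under 40% early, over 60% late), the transition state is central; the per cent of the stretch says where it lies on the way, which is another measure. The path has a single stage.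

We stay with S5-C2 and walk on towards the open chain. What are its length and bond order near the close of the stretch, and what is the energy there? Once 97% of the stretch of the path in which the bonds change lies behind, the electronic energy at B3LYP-D3(BJ)/def2-SVP in the gas phase has come to 8.4 kcal/mol above the minimum at the reactant end of the path; S5-C2 measures 2.76 Å (bond order 0.18).

The path goes on beyond the point at 97% of that stretch: the energy there is still 20.6 kcal/mol above the minimum at the product end of the path. For the whole step the calculation arrives at a reaction energy that comes to -12.2 kcal/mol in electronic energy between the minima at the two ends of the path at B3LYP-D3(BJ)/def2-SVP in the gas phase. B3LYP-D3(BJ)/def2-SVP puts this step's reaction energy too low: on the same geometries ωB97M-V/def2-TZVP gives -4.2 kcal/mol.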